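`N#Cc1cccc([N:3]=[N+:1]=[N-:2])c1.C[C:6]([N+](=O)[O-])=[CH2:7]`

Two new bonds have to be made here: N3-C6 forms and N2-C7 forms. Does any bond break outright? None does; N3-N1 drops to a single bond, and C6-C7 drops to a single bond. Now put names to those atoms, and look at the partners, `N#Cc1cccc([N:3]=[N+:1]=[N-:2])c1` and `[CH2:7]=[C:6](C)[N+](=O)[O-]`. N3 is the azide nitrogen that carries the benzene ring with the cyano group. N2 is the terminal nitrogen of the azide, and N1 stands between the two. C6 carries the methyl group and the nitro group, while C7 is the methylene end of the alkene.

The step drawn here, read from left to right, is a 1,3-dipolar cycloaddition of an azide to an alkene.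

What do you get at the end? You get `C[C@@:6]1([N+](=O)[O-])[CH2:7][N:2]=[N:1][N:3]1c1cccc(C#N)c1`, where N3 and C7 are linked through C6 on one side and through N1 and N2 on the other. Check the formal charges as you go: the azide as drawn has a plus on N1 and a minus on N2, and in the product both have gone, so only the nitro group still has charges. At the saddle point the reacting atoms form a ring of five atoms.

Where was that saddle point found? The saddle point and the minima on both sides were optimised at B3LYP-D3(BJ)/def2-SVP, and each further level you meet here is a single point on those geometries. Two questions are open, then. How high is the barrier at the geometry's own level, and how far does the number differ from one level to the next?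

The level is B3LYP-D3(BJ)/def2-SVP in the gas phase and the energies are given in electronic energy, unless something else is named; a barrier is counted from the separated molecules. For the saddle point, the calculation finds an 11.0 kcal/mol barrier in electronic energy above the separated molecules at B3LYP-D3(BJ)/def2-SVP in the gas phase. Across the whole step, you have a -26.7 kcal/mol reaction energy in electronic energy between the separate, relaxed molecules of the two sides at B3LYP-D3(BJ)/def2-SVP in the gas phase.

What happens when you leave the dispersion term off? This saddle point then stands at a 19.7 kcal/mol barrier in electronic energy above the separated molecules at B3LYP/def2-SVP//B3LYP-D3(BJ)/def2-SVP in the gas phase. For the two sides of the step, the computed value is a -17.8 kcal/mol reaction energy in electronic energy between the separate, relaxed molecules of the two sides at B3LYP/def2-SVP//B3LYP-D3(BJ)/def2-SVP in the gas phase. At B3LYP-D3(BJ)/def2-SVP, in electronic energy, the D3(BJ) dispersion term lowers the barrier, counted from the separated molecules, by 8.7 kcal/mol.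

Two levels remain, and each brings its own functional and its own basis set. Take the Minnesota level next: what does it give? It gives a 20.3 kcal/mol barrier in electronic energy above the separated molecules at M06-2X/def2-TZVP//B3LYP-D3(BJ)/def2-SVP in the gas phase, and for the step as a whole you read a -25.7 kcal/mol reaction energy in electronic energy between the separate, relaxed molecules of the two sides at M06-2X/def2-TZVP//B3LYP-D3(BJ)/def2-SVP in the gas phase. Against the geometry's own level, in electronic energy in the gas phase, the change from B3LYP-D3(BJ)/def2-SVP to M06-2X/def2-TZVP//B3LYP-D3(BJ)/def2-SVP raises the barrier, counted from the separated molecules, by 9.3 kcal/mol.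

And the range-separated level, the last one on your list? Here the saddle point stands at a 16.4 kcal/mol barrier in electronic energy above the separated molecules at ωB97X-D/6-311+G(d,p)//B3LYP-D3(BJ)/def2-SVP in the gas phase. The step as a whole comes to a -30.2 kcal/mol reaction energy in electronic energy between the separate, relaxed molecules of the two sides at ωB97X-D/6-311+G(d,p)//B3LYP-D3(BJ)/def2-SVP in the gas phase. Set once more against the geometry's own level, in electronic energy in the gas phase, the change from B3LYP-D3(BJ)/def2-SVP to ωB97X-D/6-311+G(d,p)//B3LYP-D3(BJ)/def2-SVP raises the barrier, counted from the separated molecules, by 5.3 kcal/mol.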